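In the alcohol `C[C@@H:1]([OH:9])[C@H]1CN1`, the carbon C1 bears a methyl group, the hydrogen H1 and the hydroxyl group O9-H9, and next to it stands a carbon of an aziridine ring. The step as drawn is `C[C@H:1]([C@H]1CN1)[OH:9]>>C[C:1]([C@H]1CN1)=[O:9].[H][H]`. A hydrogen-hydrogen bond forms, a carbon-hydrogen bond breaks, a hydrogen-oxygen bond breaks and a carbon-oxygen single bond becomes a double bond: this pattern the step shares with the other members of its class, steps that start from one molecule, all from two public data sets, all recomputed alike. In the steps of one class the same bonds change and the same ones share an atom; the members have at most 9 non-hydrogen atoms.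

The aziridine is a three-membered ring of two carbons and one nitrogen, and the nitrogen carries a hydrogen. The ring carbon joined to C1 bears one hydrogen and is a stereocentre as drawn, and C1, with its four different groups, is a second stereocentre. The two atoms that lose hydrogen are directly bonded to each other: H1 stands on C1, and H9 on O9. C1-H1 breaks, O9-H9 breaks and H1-H9 forms, so the two hydrogens leave as one molecule of dihydrogen, `[H][H]`. C1-O9 rises to a double bond. At the saddle point the reacting atoms form a ring of four atoms: C1, H1, H9 and O9. The new feature of the product `C[C:1](=[O:9])[C@H]1CN1` is a ketone carbonyl group: C1 now bears the methyl group, the ring carbon and the doubly bonded O9, and is no longer a stereocentre, while O9 bears no hydrogen.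

Both barriers are electronic energies in the gas phase, counted from the minimum at the reactant end of the path, on geometries from B3LYP-D3(BJ)/def2-SVP. This step's barrier is 84.9 kcal/mol at B3LYP/def2-SVP and 84.4 kcal/mol at B3LYP-D3(BJ)/def2-SVP: it moves by -0.5 kcal/mol. Of its class 106 steps are computed alike: for them that move has a median of -0.5 kcal/mol, and eight of ten lie between -1.0 kcal/mol and -0.3 kcal/mol: this step lies inside that span. The class's median move is small, -0.5 kcal/mol, so it is the allowance that counts; the barrier at B3LYP-D3(BJ)/def2-SVP of a next step computed alike is estimated by its barrier at B3LYP/def2-SVP with the class's median added, give or take 0.5 kcal/mol: eight of ten or more of the counted steps lay inside. With nothing added this step's barriers at B3LYP/def2-SVP and at B3LYP-D3(BJ)/def2-SVP lie 0.5 kcal/mol apart; the class's median added gives a sum of 84.4 kcal/mol, 0.0 kcal/mol away: within the allowance. This step is itself among the 106 steps counted.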